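`CC(C)(C)[N:2]=[N+:9]=[N-:7].C[C:1](C)=[CH2:4]`

A ring of five atoms, N2, N9, N7, C4 and C1, carries the bond changes at the saddle point of `CC(C)(C)[N:2]=[N+:9]=[N-:7].C[C:1](C)=[CH2:4]>>CC(C)(C)[N:2]1[N:9]=[N:7][CH2:4][C:1]1(C)C`. As drawn, from left to right, this step is a 1,3-dipolar cycloaddition of an azide to an alkene. Two molecules stand on the left. In the azide, N2 bears the tert-butyl group and is joined to the central nitrogen N9, and N9 is joined to the terminal nitrogen N7; N9 carries the formal positive charge and N7 the formal negative charge. In the alkene, C1 bears two methyl groups and is joined by a double bond to the methylene end C4. Two bonds form: N2-C1 closes from the substituted nitrogen to the substituted carbon, and N7-C4 closes from the terminal nitrogen to the methylene end. C1-C4 drops to a single bond, and N2-N9 drops to a single bond as well.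

The saddle point and the minima on both sides were optimised at B3LYP-D3(BJ)/def2-SVP, in the gas phase. Every other level here is a single point on those same structures. How high is the barrier at the level of the geometry? How far does the number differ when the basis set changes, and how far when the functional changes? What follows is electronic energy at B3LYP-D3(BJ)/def2-SVP in the gas phase, with each barrier counted from the separated molecules, wherever nothing else is named.

The shifts come ahead of the barriers themselves. Two levels keep the functional of the geometry and change only the basis set. In the calculation, set against B3LYP-D3(BJ)/def2-SVP, B3LYP-D3(BJ)/6-31G(d)//B3LYP-D3(BJ)/def2-SVP lowers the barrier, counted from the separated molecules, by 1.4 kcal/mol; both barriers are in electronic energy in the gas phase. For the second basis set, set against B3LYP-D3(BJ)/def2-SVP, B3LYP-D3(BJ)/def2-TZVP//B3LYP-D3(BJ)/def2-SVP raises the barrier, counted from the separated molecules, by 4.5 kcal/mol; both barriers are in electronic energy in the gas phase. A further level keeps the basis set of the geometry and changes the functional. Here, set against B3LYP-D3(BJ)/def2-SVP, PBE0-D3(BJ)/def2-SVP//B3LYP-D3(BJ)/def2-SVP moves the barrier, counted from the separated molecules, by 0.1 kcal/mol: the two values count as about the same; both barriers are in electronic energy in the gas phase. Two levels remain, both with a third functional. On the basis set of the geometry, set against B3LYP-D3(BJ)/def2-SVP, ωB97X-D/def2-SVP//B3LYP-D3(BJ)/def2-SVP raises the barrier, counted from the separated molecules, by 3.5 kcal/mol; both barriers are in electronic energy in the gas phase. On the second basis set, set against B3LYP-D3(BJ)/def2-SVP, ωB97X-D/def2-TZVP//B3LYP-D3(BJ)/def2-SVP raises the barrier, counted from the separated molecules, by 7.6 kcal/mol; both barriers are in electronic energy in the gas phase.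

The barriers themselves come in the same order of levels. Level after level on the same structures (the saddle point and the minima on both sides, from B3LYP-D3(BJ)/def2-SVP), the barrier in electronic energy above the separated molecules in the gas phase reads 16.1 kcal/mol at B3LYP-D3(BJ)/def2-SVP, 14.7 kcal/mol at B3LYP-D3(BJ)/6-31G(d), 20.6 kcal/mol at B3LYP-D3(BJ)/def2-TZVP, 16.0 kcal/mol at PBE0-D3(BJ)/def2-SVP, 19.6 kcal/mol at ωB97X-D/def2-SVP and 23.7 kcal/mol at ωB97X-D/def2-TZVP.

Now the reaction energies, in that order again. The calculation assigns the level of the geometry a reaction energy of -22.3 kcal/mol at B3LYP-D3(BJ)/def2-SVP in the gas phase, in electronic energy, between the separate, relaxed molecules of the two sides. The two basis sets that come next carry a reaction energy of -23.8 kcal/mol at B3LYP-D3(BJ)/6-31G(d)//B3LYP-D3(BJ)/def2-SVP in the gas phase, in electronic energy, between the separate, relaxed molecules of the two sides and a reaction energy of -15.0 kcal/mol at B3LYP-D3(BJ)/def2-TZVP//B3LYP-D3(BJ)/def2-SVP in the gas phase, in electronic energy, between the separate, relaxed molecules of the two sides. The second functional carries a reaction energy of -29.7 kcal/mol at PBE0-D3(BJ)/def2-SVP//B3LYP-D3(BJ)/def2-SVP in the gas phase, in electronic energy, between the separate, relaxed molecules of the two sides. The third functional carries a reaction energy of -30.1 kcal/mol at ωB97X-D/def2-SVP//B3LYP-D3(BJ)/def2-SVP in the gas phase, in electronic energy, between the separate, relaxed molecules of the two sides on the basis set of the geometry and a reaction energy of -23.5 kcal/mol at ωB97X-D/def2-TZVP//B3LYP-D3(BJ)/def2-SVP in the gas phase, in electronic energy, between the separate, relaxed molecules of the two sides on the other one.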